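The forecaster could see the structures, the bonds that change, the level and the medium, but it could see no number of the calculation. Energies, distances and bond orders lay out of its reach, so each of them would have to be reasoned from the drawing alone.

The step as drawn is `CC(C)C[S@:4]([CH2:8][CH:1]=[CH2:3])=[O:6]>>CC(C)C[S:4][O:6][CH2:3][CH:1]=[CH2:8]`. In the reactant S4 bears three groups: the isobutyl group, the oxygen O6 and the allyl group, which is bound through C8. Within that allyl group C8 is joined to C1, and C1 carries the double bond to the terminal carbon C3. In the product O6 stands between S4 and C3, and the terminal alkene lies at the other end of the three-carbon unit. Reading the two sides against each other, C3-O6 forms and C8-S4 breaks. C3-C1 drops to a single bond, C1-C8 rises to a double bond, and S4-O6 drops to a single bond. The isobutyl group appears unchanged on both sides. The step drawn here, read from left to right, is a [2,3]-sigmatropic rearrangement of an allylic sulfoxide or selenoxide (the Mislow-Evans type).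

The forecaster pictured the allyl group moving from sulfur to oxygen across a cyclic arrangement of S4, O6, C3, C1 and C8. It reasoned that sulfur would give up its oxidized, tetrahedral character in the same event. The forecaster judged that the isobutyl group would do little beyond setting a baseline, since a plain alkyl chain should neither conjugate nor withdraw strongly. The forecaster assumed that the unsubstituted allyl fragment would bring no help to the forming carbon-oxygen bond. The forecaster argued that a polar sulfur-oxygen bond would give way to a weaker oxygen-carbon bond and that a sulfur-carbon bond would have to break. It concluded that cyclic rearrangements of this kind should set the scale of the barrier, and that nothing in this molecule would lower it. The forecaster expected C3-O6 to be stretched well beyond a normal single bond at the transition state. The breaking C8-S4 bond should reach the transition state from a longer sulfur-carbon distance. The forecaster reasoned that bonding changes spread over five atoms would keep the geometry broadly balanced. It expected bond making and bond breaking to stand at about the same stage, and it concluded that the transition state would be central.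

The energetic questions come next. The level is ωB97M-V/def2-TZVP//B3LYP-D3(BJ)/def2-SVP in the gas phase and the energies are given in electronic energy, unless something else is named; a barrier is counted from the minimum at the reactant end of the path. The energy balance of the rearrangement is a reaction energy in electronic energy between the minima at the two ends of the path at ωB97M-V/def2-TZVP//B3LYP-D3(BJ)/def2-SVP in the gas phase that comes to 0.4 kcal/mol. For the climb the calculation gives a barrier in electronic energy above the minimum at the reactant end of the path at ωB97M-V/def2-TZVP//B3LYP-D3(BJ)/def2-SVP in the gas phase that comes to 25.4 kcal/mol. The blind forecast of 24.0 kcal/mol for the barrier in electronic energy above the minimum at the reactant end of the path at ωB97M-V/def2-TZVP//B3LYP-D3(BJ)/def2-SVP in the gas phase was 1.4 kcal/mol too low, which counts as a hit.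

The geometry comes next. For the new carbon-oxygen bond the optimised structures have C3-O6 measuring 1.43 Å at the product end of the path and C3-O6 measuring 2.07 Å at the transition state. The forecast of 2.05 Å for C3-O6 was 0.02 Å too short, which counts as a hit. Along the sulfur-carbon bond the path shows C8-S4 measuring 1.89 Å at the reactant end of the path and C8-S4 measuring 2.46 Å at the transition state. The forecast of 2.35 Å for C8-S4 was 0.11 Å too short, which counts as a hit.

The electronic side of the ring can then be read. The bond orders are of Wiberg's kind, in the IAO basis and the charges are IAO charges, at B3LYP-D3(BJ)/def2-SVP. The sulfur atom shows a charge of 1.01 e on S4 at the reactant end of the path and a charge of 0.65 e on S4 at the transition state. The oxygen atom shows a charge of -0.87 e on O6 at the reactant end of the path and a charge of -0.69 e on O6 at the transition state. One allyl terminus shows a charge of -0.27 e on C3 at the reactant end of the path and a charge of -0.17 e on C3 at the transition state. The other shows a charge of -0.38 e on C8 at the reactant end of the path and a charge of -0.28 e on C8 at the transition state. The two bonds that form and break show C3-O6 with a bond order of 0.36 and C8-S4 with a bond order of 0.36. The remaining ring bonds show C1-C8 with a bond order of 1.47, C3-C1 with a bond order of 1.48 and S4-O6 with a bond order of 1.16.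

How far has each bond come? C3-O6 stands at 36% of its change in bond order. In the same structure, C8-S4 stands at 55% of its change in bond order. On average the two forming and breaking bonds stand at 46% of their change in bond order, with a synchronicity of 0.79 at the transition state. At the transition state, C3-O6 is less advanced than C8-S4. Along the path the bonds change in one stage. On where the barrier top stands, the blind forecast that the transition state would be central holds: the saddle point is central.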